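`CC[C:6](=O)[N:1](C)/[CH:3]=[N:9]/C1CCC1`

C6-N9 is the bond to make and C6-N1 the bond to break, in `CC[C:6](=O)[N:1](C)/[CH:3]=[N:9]/C1CCC1>>CC[C:6](=O)[N:9](C1CCC1)/[CH:3]=[N:1]/C`. The step drawn here, read from left to right, is a 1,3-shift of an acyl group between the two nitrogens of an amidine.

What sits at the reacting atoms in the reactant? C3 carries one hydrogen and stands between the two nitrogens, with a single bond to N1 and a double bond to N9. N1 carries a methyl group and the propanoyl group. The carbonyl carbon of that group is C6, which also bears the carbonyl oxygen and an ethyl group. N9 carries a cyclobutyl group, a four-membered ring of carbon atoms.

What becomes of the bonds to C3? N1-C3 rises to a double bond, and C3-N9 drops to a single bond.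

What is new in the product `CC[C:6](=O)[N:9](/[CH:3]=[N:1]/C)C1CCC1`? N9 now bears the propanoyl group through C6, beside its cyclobutyl group and its single bond to C3. N1 now bears the methyl group and a double bond to C3.

In this class one molecule passes through the saddle point; its barriers here are measured from the reactant at its lowest located minimum, at B3LYP-D3(BJ)/def2-SVP, gas phase, on that level's own geometries and harmonic frequencies. At absolute zero the vibrations still hold energy, the zero-point energy; its change up to the saddle point corrects the electronic barrier. This step's barrier: 40.3 kcal/mol in electronic energy, 38.6 kcal/mol with zero-point energy; the correction is -1.7 kcal/mol. Four in five corrections among 86 counted steps of this class fall between -2.1 kcal/mol and -1.4 kcal/mol; the median is -1.8 kcal/mol; the step told here lies inside that range. Take 1.8 kcal/mol off a further step's electronic barrier to estimate its barrier with zero-point energy; of the class's counted steps at least four in five lay within the margin, 0.4 kcal/mol. Tried on this step: 40.3 kcal/mol with 1.8 kcal/mol taken off comes to 38.5 kcal/mol; the calculation gives 38.6 kcal/mol: 0.1 kcal/mol off, inside the margin.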